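I start with what is drawn. The reactant is `CC(=C=O)C(C)=C=O`, with labels `C[C:5](=[C:3]=O)[C:4](C)=[C:1]=O`. C5 and C4 are joined to each other. Each carries a methyl group. C5 is double-bonded to C3, and C3 is double-bonded to an oxygen. C4 is double-bonded to C1, and C1 is double-bonded to an oxygen as well. So I see two ketene units, linked through their substituted carbons.

Now the product, `Cc1c(C)c(=O)c1=O`, with labels `C[c:5]1[c:3](=O)[c:1](=O)[c:4]1C`. It is a four-membered ring. The two carbonyl carbons are neighbours in it, and so are the two methyl-bearing carbons.

What has to happen? C1-C3 forms. That is the only new bond, and no bond breaks. The chain runs C1, C4, C5, C3, so joining its two ends closes the ring. At the saddle point the reacting atoms form a ring of four atoms, C1, C4, C5 and C3. The oxygens and the methyl groups stay where they are.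

That settles the connectivity. I move on to the energy. How high is the barrier for bringing the two carbonyl carbons into bonding contact? Where does the ring lie relative to the open chain? And how much does the barrier move when the level changes while the structures stay fixed?

I need a convention: what follows is electronic energy at B3LYP-D3(BJ)/def2-SVP in the gas phase wherever nothing else is named, with each barrier counted from the minimum at the reactant end of the path.

I take the geometry's own level to begin. The ring closure comes out with a barrier of 21.1 kcal/mol in electronic energy above the minimum at the reactant end of the path at B3LYP-D3(BJ)/def2-SVP in the gas phase. For the two ends of the path the calculation finds a reaction energy of -13.0 kcal/mol in electronic energy between the minima at the two ends of the path at B3LYP-D3(BJ)/def2-SVP in the gas phase.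

Next, the same level with the dispersion term left out. I get a barrier of 21.1 kcal/mol in electronic energy above the minimum at the reactant end of the path at B3LYP/def2-SVP//B3LYP-D3(BJ)/def2-SVP in the gas phase. On that term itself, at B3LYP-D3(BJ)/def2-SVP, in electronic energy, the D3(BJ) dispersion term moves the barrier, counted from the minimum at the reactant end of the path, by 0.1 kcal/mol, which counts as about the same. The ring closure here has a reaction energy of -13.4 kcal/mol in electronic energy between the minima at the two ends of the path at B3LYP/def2-SVP//B3LYP-D3(BJ)/def2-SVP in the gas phase.

Now the next name, with another basis set. The single points yield a barrier of 25.7 kcal/mol in electronic energy above the minimum at the reactant end of the path at M06-2X/def2-TZVP//B3LYP-D3(BJ)/def2-SVP in the gas phase. As for the shift, set against B3LYP-D3(BJ)/def2-SVP, M06-2X/def2-TZVP//B3LYP-D3(BJ)/def2-SVP raises the barrier, counted from the minimum at the reactant end of the path, by 4.6 kcal/mol, both in electronic energy in the gas phase. Alongside it stands a reaction energy of -11.1 kcal/mol in electronic energy between the minima at the two ends of the path at M06-2X/def2-TZVP//B3LYP-D3(BJ)/def2-SVP in the gas phase.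

One level remains. For the two minima it returns a reaction energy of -13.9 kcal/mol in electronic energy between the minima at the two ends of the path at ωB97M-V/def2-TZVP//B3LYP-D3(BJ)/def2-SVP in the gas phase. The closure of the ring then carries a barrier of 23.9 kcal/mol in electronic energy above the minimum at the reactant end of the path at ωB97M-V/def2-TZVP//B3LYP-D3(BJ)/def2-SVP in the gas phase. As for the shift, set against B3LYP-D3(BJ)/def2-SVP, ωB97M-V/def2-TZVP//B3LYP-D3(BJ)/def2-SVP raises the barrier, counted from the minimum at the reactant end of the path, by 2.8 kcal/mol, both in electronic energy in the gas phase.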